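B: What does it cost to join the substrate to the furan?

A: The step as drawn: `c1cc(ccc1/[CH:5]=[CH:9]/S(=O)(Oc1ccc(OC)cc1)=O)Cl.[cH:1]1[cH:2][cH:8]o[cH:7]1>>c1c(ccc(c1)OC)OS(=O)(=O)[C@@H:9]1[C@H:8]2O[C@@H:7]([C@H:5]1c1ccc(cc1)Cl)[CH:1]=[CH:2]2`

This is a Diels-Alder reaction.

B: Which atoms join up?

A: The new bonds are C5-C7 and C9-C8. C5 and C9 are the alkene carbons of the substrate. C7 and C8 are the furan carbons next to the ring oxygen. In the product that oxygen bridges C7 and C8, and C1 and C2 carry the one remaining carbon-carbon double bond.

B: What sits on the reacting atoms?

A: C5 carries the chlorophenyl ring. C9 carries the sulfonyl group, whose single-bonded oxygen bears a methoxyphenyl ring. Each alkene carbon keeps one hydrogen. C7 and C8 each carry one hydrogen and the ring oxygen.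

B: So the two alkene carbons bear different groups, while the two furan carbons match. Does that make one new bond shorter than the other at the saddle point? A neural network potential named OrbMol v2 yielded the energies and structures. The potential was trained to match ωB97M-V/def2-TZVPD. Energies and geometries both carry a correction from a small network trained on like steps at the potential's target DFT level.

A: C5-C7 in the transition structure, 2.14 Å, and C9-C8, 2.11 Å, are about the same. For the finished bonds the computation finds C5-C7 at 1.57 Å at the product end of the path and C9-C8 at 1.57 Å at the path's end.

B: What else changes in the drawing?

A: No bond breaks. C9-C5 falls to a single bond, as do C7-C1 and C2-C8, and C1-C2 becomes double.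

B: How far has each of these bonds changed at the saddle point?

A: GFN2-xTB gave charges and Wiberg bond orders. The new bonds stand at a bond order of 0.34 for C5-C7 at the transition state and a bond order of 0.36 for C9-C8. The alkene bond of the substrate has a bond order of 1.44 for C9-C5. In the furan ring the calculation shows a bond order of 1.33 for C7-C1, a bond order of 1.54 for C1-C2 and a bond order of 1.31 for C2-C8.

B: Which partner gives electrons?

A: The furan has given up electron density at the saddle point, and the substrate has taken up electron density at the transition state.

B: Now the cost I asked about.

A: Energies are gas-phase electronic energy, counted from the separate molecules. The cost of joining the substrate to the furan is an activation barrier of 13.4 kcal/mol. A single starting conformer lies behind the barrier.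

B: And where does the step end?

A: The product stands at an energy of reaction of -18.1 kcal/mol, between the separated, relaxed molecules of both sides. The sulfonyl group on the alkene lies under the diene (endo), and the other approach is not told here.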